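What could the forecaster see, and what could it not? It had no number from any calculation. It had the structures and the bonds that change. Partner A is `[NH:8]=[N+:5]([NH-:9])c1ccccc1`, which bears N5, N8 and N9, and partner B is `[CH:6]#[CH:1]`, which bears C1 and C6. In the drawing, N5 carries the phenyl group and a formal positive charge. N8 stands at one end of the nitrogen chain, joined to N5 by a double bond, and N9 stands at the other end with a formal negative charge. N8 and N9 each bear one hydrogen. N8-C6 and N9-C1 form, N8-N5 drops to a single bond, and C6-C1 goes from a triple to a double bond. The drawn product is a five-membered ring of N5, N8, C6, C1 and N9.

What can be reasoned from that alone? The forecaster reasoned that the step should be strongly exothermic because no bond would break completely, and that the transition state should come early. The forecaster judged the two ends of the nitrogen chain to be nearly alike, and it expected the two forming bonds to be close in length. The forecaster assumed that the formally anionic N9 would run slightly ahead, so N9-C1 should be a bit shorter than N8-C6. The forecaster expected an early transition state to keep both bonds long, and it guessed a figure for each. The forecaster thought the nitrogen chain would distort easily toward the bent shape of the ring. It expected acetylene to need only a slight bend, and it guessed a figure for the barrier from those two points.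

Each of these claims can be tested, but a test needs a saddle point to stand on. The search ends at a structure with a single imaginary frequency of 492i cm-1. How long are the forming bonds in that structure? The optimised geometry has N8-C6 measuring 2.15 Å at the transition state. The forecast of 2.30 Å for N8-C6 is 0.15 Å longer than the calculated value and counts as a hit. And the bond at the opposite terminus? The same geometry has N9-C1 measuring 2.15 Å. The forecast of 2.24 Å for N9-C1 is 0.09 Å longer than the calculated value and counts as a hit. The finished ring, for comparison, has N8-C6 measuring 1.43 Å at the product end of the path and N9-C1 measuring 1.43 Å.

Lengths give distances, and the question of progress asks for a second measure. By bond order is meant the Wiberg bond order in the IAO basis, at B3LYP-D3(BJ)/def2-SVP. The saddle point carries an N8-C6 bond order of 0.37 at the transition state and an N9-C1 bond order of 0.37. The bonds already present in the partners show an N8-N5 bond order of 1.31, an N5-N9 bond order of 1.31 and a C6-C1 bond order of 2.54. On average the two forming bonds stand at 34% of their change in bond order. The blind forecast that the transition state would be early holds: this is an early transition state. How many stages does the path pass through? Along the path the bonds change in one stage.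

The energies remain, and they need a stated convention. Energies are given in electronic energy with zero-point energy at B3LYP-D3(BJ)/def2-TZVP//B3LYP-D3(BJ)/def2-SVP in the gas phase, unless something else is named, and a barrier is counted from the separated molecules. Which pair of frontier orbitals stands closer? The gap from the HOMO of partner B to the LUMO of partner A at B3LYP-D3(BJ)/def2-SVP, 6.3 eV, is smaller than the gap from the HOMO of partner A to the LUMO of partner B at B3LYP-D3(BJ)/def2-SVP, 7.3 eV. What does it cost to bend each partner into its saddle-point shape, and what comes back once they interact? The 14.0 kcal/mol of electronic energy to distort partner A, the 9.8 kcal/mol of electronic energy to distort partner B and the electronic interaction energy of -15.2 kcal/mol between them add up to the barrier of 8.6 kcal/mol in electronic energy above the separated molecules at B3LYP-D3(BJ)/def2-SVP in the gas phase. How much energy separates the two sides of the step? The calculation arrives at a reaction energy of -42.6 kcal/mol in electronic energy with zero-point energy between the separate, relaxed molecules of the two sides at B3LYP-D3(BJ)/def2-TZVP//B3LYP-D3(BJ)/def2-SVP in the gas phase.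

How high is the barrier, then, and how much does the answer depend on the method chosen? Keeping the structures of the saddle point and of the minima on both sides as B3LYP-D3(BJ)/def2-SVP gave them, the barrier in electronic energy with zero-point energy above the separated molecules in the gas phase is 10.0 kcal/mol at B3LYP-D3(BJ)/def2-SVP, 13.8 kcal/mol at M06-2X/6-311+G(d,p), 14.9 kcal/mol at M06-2X/def2-TZVP, 15.6 kcal/mol at ωB97X-D/6-311+G(d,p) and 13.7 kcal/mol at B3LYP-D3(BJ)/def2-TZVP. The blind forecast of 12.0 kcal/mol for the barrier in electronic energy with zero-point energy above the separated molecules at B3LYP-D3(BJ)/def2-TZVP//B3LYP-D3(BJ)/def2-SVP in the gas phase lies 1.7 kcal/mol under the calculated value and counts as a hit.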